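`C=[C:1]1[O:7][C:4](=O)[C@:9]1(C)C(=O)N(C)C`

On the board we have two bonds that must break, C9-C1 and C4-O7, and both stand in the ring of the reactant. We write the step out in full: `C=[C:1]1[O:7][C:4](=O)[C@:9]1(C)C(=O)N(C)C>>C=[C:1]=[O:7].CN(C)C(=O)[C:9](C)=[C:4]=O`. The step drawn here, read from left to right, is a [2+2] cycloreversion of a 4-alkylidene beta-lactone to two ketenes.

Let us read the left side slowly. The reactant, `C=[C:1]1[O:7][C:4](=O)[C@:9]1(C)C(=O)N(C)C`, has a four-membered ring. Walking round it we meet C1, O7, C4 and C9, and then we are back at C1. C1 carries the methylene group outside the ring. C4 carries the carbonyl oxygen. C9 carries a methyl group and the dimethylamide group.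

Now the right side. With C9-C1 and C4-O7 gone, the atoms of the ring part into two molecules. C1 keeps O7 and the methylene carbon, O7-C1 rises to a double bond, and we have `C=C=O`. C9 keeps C4, the methyl group and the dimethylamide group, C9-C4 rises to a double bond, C4 keeps its carbonyl oxygen, and we have `CC(=C=O)C(=O)N(C)C`.

The drawing gives us the bonds and leaves the timing and the height open. Before we follow the path, two conventions for the board. Unless something else is named, an energy here is an electronic energy at B3LYP-D3(BJ)/def2-SVP in the gas phase, and a barrier is counted from the minimum at the reactant end of the path. Also, by bond order is meant the Wiberg bond order in the IAO basis.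

Our eyes go to C4-O7 and C9-C1: 26% into the stretch of the path in which the bonds change, the electronic energy at B3LYP-D3(BJ)/def2-SVP in the gas phase stands at 22.9 kcal/mol above the minimum at the reactant end of the path; C9-C1 is 1.53 Å long (bond order 0.91), C4-O7 is 1.61 Å long (0.75). Do C4-O7 and C9-C1 change together or one after the other? Along the path C4-O7 changes before C9-C1. The path runs in one stage.

Where does the transition state lie? The transition state comes at 65% of the stretch of the path in which the bonds change. How far have the bond changes come there? Judged by how far the bond changes have come at the transition state, 63% on average (under 40% early, over 60% late), the transition state is late; the per cent of the stretch says where it lies on the way, which is another measure. Which of C4-O7 and C9-C1 is further along at that point? C4-O7 is further along than C9-C1 at the transition state. In this transition state the amide carbonyl group is turned s-trans to the forming C9-C4 double bond.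

How high is the climb to it? The calculation assigns the step a barrier in electronic energy above the minimum at the reactant end of the path at B3LYP-D3(BJ)/def2-SVP in the gas phase that comes to 48.3 kcal/mol. Beside it we write a barrier in electronic energy above the minimum at the reactant end of the path at ωB97M-V/def2-TZVP//B3LYP-D3(BJ)/def2-SVP in the gas phase that comes to 50.6 kcal/mol.

Now C9-C1 and C4-O7 once more: 75% into the stretch of the path in which the bonds change, the electronic energy at B3LYP-D3(BJ)/def2-SVP in the gas phase stands at 45.4 kcal/mol above the minimum at the reactant end of the path; C9-C1 is 1.93 Å long (bond order 0.38), C4-O7 is 2.43 Å long (0.06). Mark one thing: the point at 75% of that stretch is not the path's end: its energy stands 28.4 kcal/mol above the minimum at the product end of the path. The step carries a reaction energy in electronic energy between the minima at the two ends of the path at B3LYP-D3(BJ)/def2-SVP in the gas phase that comes to 17.0 kcal/mol.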